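One bond has to be made and one broken in `C[C:4]([CH3:2])=[C:10](C)[CH-:7][N+:6]#[C:3]C1CCC1>>C[C:4](=[CH2:2])/[C:10](C)=[CH:7]\[N:6]=[CH:3]\C1CCC1`: H2-C3 forms and H2-C2 breaks. The step drawn here, read from left to right, is a [1,6] shift of hydrogen from a methyl group, cis to the dipole on the far carbon of the vinyl group, to the nitrile carbon of a C-vinyl nitrile ylide, giving a 2-azatriene.

What else does the drawing change along the chain between those two carbons? H2 starts on C2, a methyl carbon attached to C4, and ends on C3, the carbon triply bonded to N6 in the reactant, which also carries the four-membered ring. C2-C4 rises to a double bond. C10-C7 rises to a double bond. C4-C10 drops to a single bond, and C3-N6 drops to a double bond. The negative charge drawn on C7 and the positive charge drawn on N6 are both gone in the product.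

Where do the energies of this step come from? The saddle point and the minima on both sides were optimised at B3LYP-D3(BJ)/def2-SVP, and every other level named here is a single point on those structures. Here the level is B3LYP-D3(BJ)/def2-SVP in the gas phase, energies are told in electronic energy and a barrier is measured from the reactant at its lowest located minimum, save where something else is named.

What does M06-2X/6-311+G(d,p) do to the barrier on these structures? In electronic energy in the gas phase, the change from B3LYP-D3(BJ)/def2-SVP to M06-2X/6-311+G(d,p)//B3LYP-D3(BJ)/def2-SVP raises the barrier, counted from the reactant at its lowest located minimum, by 2.9 kcal/mol.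

And PBE0-D3(BJ)/def2-TZVP? In electronic energy in the gas phase, the change from B3LYP-D3(BJ)/def2-SVP to PBE0-D3(BJ)/def2-TZVP//B3LYP-D3(BJ)/def2-SVP moves the barrier, counted from the reactant at its lowest located minimum, by 0.4 kcal/mol: the two values count as about the same.

What happens with ωB97X-D/def2-SVP, which keeps the basis set of the geometry's own level? In electronic energy in the gas phase, the change from B3LYP-D3(BJ)/def2-SVP to ωB97X-D/def2-SVP//B3LYP-D3(BJ)/def2-SVP moves the barrier, counted from the reactant at its lowest located minimum, by 0.2 kcal/mol: the two values count as about the same.

Then the last of the four, ωB97X-D/def2-TZVP. In electronic energy in the gas phase, the change from B3LYP-D3(BJ)/def2-SVP to ωB97X-D/def2-TZVP//B3LYP-D3(BJ)/def2-SVP raises the barrier, counted from the reactant at its lowest located minimum, by 1.8 kcal/mol.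

With the shifts told, how high is the barrier itself at each level? Level after level on the same structures (the saddle point and the minima on both sides, from B3LYP-D3(BJ)/def2-SVP), the barrier in electronic energy above the reactant at its lowest located minimum in the gas phase reads 12.7 kcal/mol at B3LYP-D3(BJ)/def2-SVP, 15.6 kcal/mol at M06-2X/6-311+G(d,p), 12.3 kcal/mol at PBE0-D3(BJ)/def2-TZVP, 12.9 kcal/mol at ωB97X-D/def2-SVP and 14.5 kcal/mol at ωB97X-D/def2-TZVP.

What separates the product from the reactant at these same levels? The geometry's own level gives a -22.6 kcal/mol reaction energy between the reactant and the product, each at its lowest located minimum, in electronic energy at B3LYP-D3(BJ)/def2-SVP in the gas phase. Among the single points, the calculation arrives at a -25.8 kcal/mol reaction energy between the reactant and the product, each at its lowest located minimum, in electronic energy at M06-2X/6-311+G(d,p)//B3LYP-D3(BJ)/def2-SVP in the gas phase. Next stands a -23.1 kcal/mol reaction energy between the reactant and the product, each at its lowest located minimum, in electronic energy at PBE0-D3(BJ)/def2-TZVP//B3LYP-D3(BJ)/def2-SVP in the gas phase. Then comes a -24.0 kcal/mol reaction energy between the reactant and the product, each at its lowest located minimum, in electronic energy at ωB97X-D/def2-SVP//B3LYP-D3(BJ)/def2-SVP in the gas phase. The series closes with a -24.5 kcal/mol reaction energy between the reactant and the product, each at its lowest located minimum, in electronic energy at ωB97X-D/def2-TZVP//B3LYP-D3(BJ)/def2-SVP in the gas phase.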